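What does this four-membered ring do when it comes apart, and how high is the barrier of that step?

Look at the drawing and at the groups on the labelled atoms: `C[C@@H:1]1[O:8][C:3](=O)[C@@H:6]1N>>C/[CH:1]=[CH:6]\N.O=[C:3]=[O:8]`. This step is classed by the bonds that change in it: a carbon-carbon bond breaks, a carbon-oxygen bond breaks, a carbon-carbon single bond becomes a double bond and a carbon-oxygen single bond becomes a double bond; the other members are steps that start from one molecule, taken from two public data sets and computed anew, that share this pattern. The sorting looks at the changing bonds and at which of them share an atom, at nothing beyond in the molecule; the members hold up to 9 non-hydrogen atoms.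

The reactant is a beta-lactone, a cyclic ester whose ring holds four atoms: C1, O8, C3 and C6. C3 is the carbonyl carbon of the ester group; it carries the exocyclic oxygen and is bonded to the ring oxygen O8 and to C6. O8 is joined to C1, which bears a methyl group and one hydrogen. C6, next to the carbonyl carbon, bears an amino group and one hydrogen, and it is bonded to C1. Both C1 and C6 are stereocentres, each with its configuration drawn. The step takes one molecule to two. C6-C3 breaks, and C1-O8 breaks in the same step; these are opposite bonds of the ring. C1-C6 rises to a double bond, which gives the enamine `C/[CH:1]=[CH:6]\N`, with the methyl group on C1 and the amino group on C6 drawn on the same side of that bond. C3-O8 rises to a double bond, and C3 now bears two double bonds to oxygen in carbon dioxide, `O=[C:3]=[O:8]`. At the saddle point the reacting atoms C1, O8, C3 and C6 form a ring of four atoms.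

In this class one molecule passes through the saddle point; level, geometries and harmonic frequencies: B3LYP-D3(BJ)/def2-SVP; an ideal gas, 298.15 K, 1 atm; barriers count from the minimum at the reactant end of the path. To the electronic barrier are added the changes in zero-point energy and thermal enthalpy and the entropy term, which is minus the temperature times the change in entropy. This step's barrier is 34.7 kcal/mol in electronic energy and 31.8 kcal/mol in free energy: a correction of -2.9 kcal/mol. A lone molecule gives up neither its translation nor much of its rotation on the way up, so the entropy term stays small: -0.4 kcal/mol. 90 steps of the class are counted: their median correction is -3.5 kcal/mol, and four of five run from -4.6 kcal/mol to -2.7 kcal/mol; this step's correction lies inside that range. On a further step of the class take 3.5 kcal/mol off the electronic barrier and keep a margin of 1.1 kcal/mol: that held in at least four of five counted steps. 34.7 kcal/mol less 3.5 kcal/mol leaves 31.2 kcal/mol; computed: 31.8 kcal/mol; the gap, 0.6 kcal/mol, lies inside the margin.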